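`C[N:2](O)[C:9](=[O:7])[CH2:3][C:8]#N`

The reactant is a cyanoacetamide whose amide nitrogen, N2, bears a methyl group, a hydroxy group and no hydrogen; N2 is bonded to the carbonyl carbon C9, which carries O7 as its doubly bonded oxygen, and C9 is bonded to the methylene carbon C3, which bears two hydrogens and is bonded in turn to C8, the carbon of the cyano group: `C[N:2](O)[C:9](=[O:7])[CH2:3][C:8]#N>>[O:7]=[C:9]=[CH2:3].C[N:2](O)[C:8]#N`. A carbon-nitrogen bond forms, a carbon-carbon bond breaks, a carbon-nitrogen bond breaks and a carbon-carbon single bond becomes a double bond: this step and the other members of its class, steps that start from one molecule, taken from two public data sets and computed anew, share this pattern of bonds. Of a structure only the changing bonds, and which of them have an atom in common, decide on membership; 10 non-hydrogen atoms is the largest member's size. The chain N2, C9, C3, C8 is open in the reactant, and its two ends, N2 and C8, are the atoms that become bonded. N2-C8 forms between those two ends. Two bonds break: N2-C9, the amide bond, and C3-C8, the bond that ties the cyano group to the methylene carbon. C3-C9 rises to a double bond. At the saddle point these four atoms form a ring, with O7 outside it. One molecule becomes two. The new molecules are ketene, in which C9 now bears double bonds to both C3 and O7 and C3 is a methylene end, and a cyanamide, in which N2 now bears the cyano group where the reactant had the carbonyl carbon. In this class one molecule passes through the saddle point; its barriers here are measured from the minimum at the reactant end of the path, at B3LYP-D3(BJ)/def2-SVP, on that level's own geometries and harmonic frequencies, the gas ideal at 1 atm, 298.15 K. To the electronic barrier are added the changes in zero-point energy and thermal enthalpy and the entropy term, which is minus the temperature times the change in entropy. A correction of -2.2 kcal/mol leads from this step's barrier of 83.7 kcal/mol in electronic energy to 81.5 kcal/mol in free energy. Over 387 counted steps of the class: a median correction of -1.9 kcal/mol, -3.4 kcal/mol to -0.8 kcal/mol for four in five; this step's correction lies inside that range. With 1.9 kcal/mol taken off, the electronic barrier met the barrier in free energy within 1.5 kcal/mol in at least four of five counted steps; the same serves for a further step of the class. Here: 81.8 kcal/mol with the median correction, 81.5 kcal/mol by the calculation: 0.3 kcal/mol apart, inside the margin.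

How often such an estimate holds was counted on some computed cases of the class; for further cases it may hold less often.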